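We start from what is drawn. On the board stands `CO[c:2]1[cH:1][cH:6]o[cH:3]1`, a five-membered ring with a methoxy group on C2. C3 and C1 are the ring neighbours of C2, and C3 and C6 each carry a hydrogen and each touch the ring oxygen. Beside it stands `COC(=O)C[CH:9]=[O:5]`, where the aldehyde carbon C9 bears O5 and a methylene links C9 to the ester group. With labels, we write the step as `CO[c:2]1[cH:1][cH:6]o[cH:3]1.COC(=O)C[CH:9]=[O:5]>>COC(=O)C[C@H:9]1[C@@H:3]2O[C@@H:6]([CH:1]=[C:2]2OC)[O:5]1`. Two bonds form, C3-C9 and C6-O5. C9-O5 drops to a single bond and C2-C1 rises to a double bond. In the calculation the transition state is endo, and its reacting atoms form a ring of six atoms.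

As drawn, from left to right, this step is a hetero-Diels-Alder reaction of a diene with a heterodienophile.

The forecaster reasoned that a strong donor like the methoxy group should lower the barrier. The forecaster judged that the barrier should be that of an uncatalysed step with a donor in place. The forecaster reasoned that the ring would surrender its stabilization and that the aldehyde would surrender a strong carbon-oxygen pi bond. One carbon-carbon and one carbon-oxygen sigma bond would come back in return. The forecaster concluded that the step should run downhill.

Now we need a convention for the energies: unless something else is named, an energy here is an electronic energy at ωB97M-V/def2-TZVP on geometries from B3LYP-D3(BJ)/def2-SVP in the gas phase and a barrier is counted from the separated molecules. For the saddle point, the calculation arrives at a 15.7 kcal/mol barrier in electronic energy above the separated molecules at ωB97M-V/def2-TZVP//B3LYP-D3(BJ)/def2-SVP in the gas phase. Set against that saddle point, the blind forecast of 25.0 kcal/mol for the barrier in electronic energy above the separated molecules at ωB97M-V/def2-TZVP//B3LYP-D3(BJ)/def2-SVP in the gas phase lies 9.3 kcal/mol over the calculated value.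

Let us walk through the kinds of energy for this same saddle point. With zero-point energy included, we write a 17.7 kcal/mol barrier in electronic energy with zero-point energy above the separated molecules at ωB97M-V/def2-TZVP//B3LYP-D3(BJ)/def2-SVP in the gas phase. Enthalpy comes next, as a 16.8 kcal/mol barrier in enthalpy above the separated molecules at ωB97M-V/def2-TZVP//B3LYP-D3(BJ)/def2-SVP in the gas phase. Then we reach free energy, with a 32.1 kcal/mol barrier in free energy (harmonic, 1 atm) above the separated molecules at ωB97M-V/def2-TZVP//B3LYP-D3(BJ)/def2-SVP in the gas phase. The low modes get their own treatment in a 32.4 kcal/mol barrier in free energy (low modes after Grimme, 1 atm) above the separated molecules at ωB97M-V/def2-TZVP//B3LYP-D3(BJ)/def2-SVP in the gas phase.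

The standard state of a free energy for dissolved species is unit molar concentration, in place of a fixed gas pressure. On that footing we have a 30.2 kcal/mol barrier in free energy (harmonic, 1 M) above the separated molecules at ωB97M-V/def2-TZVP//B3LYP-D3(BJ)/def2-SVP in the gas phase. The low-mode treatment on the same footing brings a 30.5 kcal/mol barrier in free energy (low modes after Grimme, 1 M) above the separated molecules at ωB97M-V/def2-TZVP//B3LYP-D3(BJ)/def2-SVP in the gas phase.

Turning to the level of theory, with the saddle point and the minima on both sides kept as optimised at B3LYP-D3(BJ)/def2-SVP, the barrier in electronic energy above the separated molecules in the gas phase comes to 13.6 kcal/mol at B3LYP-D3(BJ)/def2-SVP, 12.5 kcal/mol at B3LYP-D3(BJ)/6-31G(d), 13.4 kcal/mol at PBE0-D3(BJ)/def2-TZVP, 18.8 kcal/mol at ωB97X-D/def2-TZVP and 15.7 kcal/mol at ωB97M-V/def2-TZVP. Beside the geometries' own level, from B3LYP-D3(BJ)/def2-SVP to B3LYP-D3(BJ)/6-31G(d)//B3LYP-D3(BJ)/def2-SVP the barrier, counted from the separated molecules, falls by 1.1 kcal/mol; both barriers are in electronic energy in the gas phase. Next along the board, from B3LYP-D3(BJ)/def2-SVP to PBE0-D3(BJ)/def2-TZVP//B3LYP-D3(BJ)/def2-SVP the barrier, counted from the separated molecules, moves by 0.2 kcal/mol: the two values count as about the same; both barriers are in electronic energy in the gas phase. And for the remaining comparison, from B3LYP-D3(BJ)/def2-SVP to ωB97X-D/def2-TZVP//B3LYP-D3(BJ)/def2-SVP the barrier, counted from the separated molecules, rises by 5.2 kcal/mol; both barriers are in electronic energy in the gas phase.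

Where does the step lead? The path has a -1.2 kcal/mol reaction energy in electronic energy between the minima at the two ends of the path at ωB97M-V/def2-TZVP//B3LYP-D3(BJ)/def2-SVP in the gas phase. The geometries' own level has a 6.0 kcal/mol reaction energy in electronic energy between the minima at the two ends of the path at B3LYP-D3(BJ)/def2-SVP in the gas phase. The two sides show a -7.3 kcal/mol reaction energy in electronic energy between the separate, relaxed molecules of the two sides at ωB97M-V/def2-TZVP//B3LYP-D3(BJ)/def2-SVP in the gas phase. The blind forecast of -8.0 kcal/mol for the reaction energy in electronic energy between the separate, relaxed molecules of the two sides at ωB97M-V/def2-TZVP//B3LYP-D3(BJ)/def2-SVP in the gas phase lies 0.7 kcal/mol under the calculated value and counts as a hit.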